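`CO[c:5]1o[cH:1][cH:7][cH:3]1.c1csc([CH:8]=[O:9])c1>>CO[C@@:5]12O[C@@H:1]([CH:7]=[CH:3]1)[O:9][C@@H:8]2c1cccs1`

`CS[c:5]1o[cH:1][cH:7][cH:3]1.c1csc([CH:8]=[O:9])c1>>CS[C@@:5]12O[C@@H:1]([CH:7]=[CH:3]1)[O:9][C@@H:8]2c1cccs1`

The pair shown is made of two reactions of a single class: from left to right as drawn, a hetero-Diels-Alder reaction of a diene with a heterodienophile each time.

One atom is swapped between the two drawings: the oxygen that ties the methyl to C5 in the methoxy member is a sulfur in the methylthio member. In each member the left-hand side holds two separate molecules, a furan carrying that group on C5 and an aldehyde whose C8 hangs on a thiophene ring; the right-hand side holds one bridged molecule. The right-hand side has two single bonds that the left-hand side lacks: C5-C8 forms, and C1-O9 forms. No bond breaks outright. Three double bonds of the left-hand side are gone: C5-C3 drops to a single bond, C7-C1 drops to a single bond, and C8-O9 drops to a single bond. C3-C7 rises to a double bond. C5 and C1 are now the bridgeheads, linked by the furan oxygen, by C3 and C7, and by C8 and O9. The changed group stands directly on C5, an atom whose bonds change, on the left-hand side and on the right-hand side alike, and on the right it shares that atom with the new C5-C8 bond.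

Reaction energies are ranked with their signs, the more negative being the lower, and not ranked at 1.0 kcal/mol or less apart; structures are not part of the comparison: reactants and products are the gas-phase ones in both media; what is compared throughout is the electronic reaction energy at B3LYP-D3(BJ)/def2-SVP; both reaction energies are defined alike: the difference between the separate, relaxed molecules of the two sides, with the left-hand side subtracted. The methoxy member has a reaction energy of 8.3 kcal/mol in the gas phase, the methylthio member one of 9.6 kcal/mol; the difference comes to 1.3 kcal/mol, and the lower value belongs to the methoxy member. The reaction energies in a conductor-like polarizable continuum model of toluene are 9.0 kcal/mol (the methoxy member) and 10.6 kcal/mol (the methylthio member): a difference of 1.6 kcal/mol, and the methoxy member lies lower. The difference, the methylthio member's reaction energy less the methoxy member's, is itself a reaction energy: that of a formal exchange, the methylthio member's reaction run forwards and the methoxy member's run backwards. Putting the conductor-like model of toluene in place of the gas phase shifts the methoxy member's reaction energy by +0.7 kcal/mol and the methylthio member's by +1.0 kcal/mol; the difference between the two changes by 0.3 kcal/mol, from +1.3 kcal/mol to +1.6 kcal/mol. For 479 pairs from 470 reactions of the class, by size, reaction energies shift by 1.1 kcal/mol in the median and differences change by 0.3 kcal/mol; eight in ten differences change by no more than 0.7 kcal/mol; of 337 pairs with a lower member in the gas phase, that member is still the lower in the conductor-like model of toluene in 324, the other one in none, and the call is too close in 13; that count includes this pair. If a further pair from the class is to be judged, no correction is applied: the difference in the gas phase is taken over in the conductor-like model of toluene, and eight times out of ten that misses by 0.7 kcal/mol or less; the ranking is kept in 324 of 337 ranked pairs; one reaction energy alone shifts by 1.1 kcal/mol in the median, at least double the 0.3 kcal/mol of a difference; the accuracy of the continuum model is not what these counts test. For this pair the rule is off by 0.3 kcal/mol, a miss within the 0.7 kcal/mol that covers eight pairs in ten; the ranking is the same both times: the methoxy member lies lower in the gas phase and in the conductor-like model of toluene.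

How often such an estimate holds was counted on some computed cases of the class; for further cases it may hold less often.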